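The four-membered ring of `CCC[CH:3]1[CH2:4][C:6](=O)[CH2:9]1` holds the carbonyl carbon C6 between two methylene groups, C4 and C9. The fourth ring atom, C3, is bonded to both methylene carbons and carries a propyl group and a hydrogen. Two ring bonds must break: C4-C3 breaks, and C9-C6 breaks. Two of the remaining ring bonds change as well. C4-C6 rises to a double bond, which gives the ketene `C=C=O`. C3-C9 rises to a double bond, which gives the alkene `[CH2:9]=[CH:3]CCC`, with the propyl group on C3. The step drawn here, read from left to right, is a [2+2] cycloreversion of a cyclobutanone to a ketene and an alkene.

The saddle point and the minima on both sides were optimised at B3LYP-D3(BJ)/def2-SVP in the gas phase, and each further level is a single point on those geometries. How high is the barrier at the level of the geometries? What does each single point give for the same saddle point? And how far does each of those numbers lie from the first one?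

For the energies of this step, what follows is electronic energy at B3LYP-D3(BJ)/def2-SVP in the gas phase wherever nothing else is named, with each barrier counted from the reactant at its lowest located minimum. The cyclobutanone faces a 46.0 kcal/mol barrier in electronic energy above the reactant at its lowest located minimum at B3LYP-D3(BJ)/def2-SVP in the gas phase. The first single point yields a 45.9 kcal/mol barrier in electronic energy above the reactant at its lowest located minimum at B3LYP-D3(BJ)/6-31G(d)//B3LYP-D3(BJ)/def2-SVP in the gas phase. The second yields a 48.4 kcal/mol barrier in electronic energy above the reactant at its lowest located minimum at PBE0-D3(BJ)/def2-TZVP//B3LYP-D3(BJ)/def2-SVP in the gas phase. The third yields a 49.8 kcal/mol barrier in electronic energy above the reactant at its lowest located minimum at M06-2X/6-311+G(d,p)//B3LYP-D3(BJ)/def2-SVP in the gas phase. The fourth yields a 51.8 kcal/mol barrier in electronic energy above the reactant at its lowest located minimum at ωB97X-D/6-311+G(d,p)//B3LYP-D3(BJ)/def2-SVP in the gas phase.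

The two sides of the step can be set against each other as well. For the conversion of the cyclobutanone into ketene and alkene, the calculation finds a reaction energy of 27.1 kcal/mol in electronic energy between the separate, relaxed molecules of the two sides at B3LYP-D3(BJ)/def2-SVP in the gas phase. The single points, in the same order, start with a reaction energy of 28.8 kcal/mol in electronic energy between the separate, relaxed molecules of the two sides at B3LYP-D3(BJ)/6-31G(d)//B3LYP-D3(BJ)/def2-SVP in the gas phase. Then comes a reaction energy of 30.8 kcal/mol in electronic energy between the separate, relaxed molecules of the two sides at PBE0-D3(BJ)/def2-TZVP//B3LYP-D3(BJ)/def2-SVP in the gas phase. Next stands a reaction energy of 26.4 kcal/mol in electronic energy between the separate, relaxed molecules of the two sides at M06-2X/6-311+G(d,p)//B3LYP-D3(BJ)/def2-SVP in the gas phase. The series closes with a reaction energy of 29.3 kcal/mol in electronic energy between the separate, relaxed molecules of the two sides at ωB97X-D/6-311+G(d,p)//B3LYP-D3(BJ)/def2-SVP in the gas phase.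

What remains is the distance of each single-point barrier from the barrier at the level of the geometries, again in the same order. For the first single point, in electronic energy in the gas phase, the change from B3LYP-D3(BJ)/def2-SVP to B3LYP-D3(BJ)/6-31G(d)//B3LYP-D3(BJ)/def2-SVP moves the barrier, counted from the reactant at its lowest located minimum, by 0.2 kcal/mol, which counts as about the same. For the second, in electronic energy in the gas phase, the change from B3LYP-D3(BJ)/def2-SVP to PBE0-D3(BJ)/def2-TZVP//B3LYP-D3(BJ)/def2-SVP raises the barrier, counted from the reactant at its lowest located minimum, by 2.3 kcal/mol. For the third, in electronic energy in the gas phase, the change from B3LYP-D3(BJ)/def2-SVP to M06-2X/6-311+G(d,p)//B3LYP-D3(BJ)/def2-SVP raises the barrier, counted from the reactant at its lowest located minimum, by 3.7 kcal/mol. For the fourth, in electronic energy in the gas phase, the change from B3LYP-D3(BJ)/def2-SVP to ωB97X-D/6-311+G(d,p)//B3LYP-D3(BJ)/def2-SVP raises the barrier, counted from the reactant at its lowest located minimum, by 5.8 kcal/mol.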